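How high is the barrier of this step, and what margin do I keep for a further step of its class?

Start with the ring of atoms in which the bonds change, and read it off the step as drawn, `C[NH:2][C:3](N)(N)[CH2:8][OH:9]>>C[NH:2][CH2:8][C:3](N)(N)[OH:9]`: at the saddle point, N2, C3, O9 and C8 make up a ring of four atoms. The steps classed with this one are steps that start from one molecule, taken from two public data sets and computed anew; they share one pattern of bonds with it: a carbon-nitrogen bond forms, a carbon-oxygen bond forms, a carbon-nitrogen bond breaks and a carbon-oxygen bond breaks. For the class it counts which bonds change and which of them share an atom, nothing else in the molecule; no member has more than 9 non-hydrogen atoms.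

Now look at the reactant. It is one neutral open-chain molecule. Its centre is C3, a carbon with four single bonds: two to amino groups, one to N2 and one to C8. N2 carries a methyl group and one hydrogen. C8 is a methylene carbon, and it carries the hydroxyl group whose oxygen is O9. C3 and C8 are neighbours as drawn, so N2 and O9 stand on adjacent carbons. Of the carbon-nitrogen bonds, C3-N2 breaks at a carbon that holds two further nitrogens, and C8-N2 forms at a carbon that holds two hydrogens. Of the carbon-oxygen bonds, C8-O9 breaks at that same methylene carbon, and C3-O9 forms at the carbon with the amino groups. In the product, C3 now bears the hydroxyl group beside its two amino groups, and C8 bears the methylamino nitrogen N2.

B3LYP-D3(BJ)/def2-SVP for energies, geometries and harmonic frequencies alike, an ideal gas at 298.15 K and 1 atm; in this class one molecule passes through the saddle point, and barriers count from the minimum at the reactant end of the path. Three terms lead from the electronic barrier to the free energy of activation: zero-point energy, thermal enthalpy, and minus the temperature times the entropy, each as a change. A correction of -5.6 kcal/mol leads from this step's barrier of 78.5 kcal/mol in electronic energy to 72.9 kcal/mol in free energy. The entropy term alone comes to -1.8 kcal/mol: a single molecule keeps its translation and nearly all its rotation on the way to the saddle point. The class is counted over 104 steps: their median correction is -4.1 kcal/mol, and four in five of them fall between -5.5 kcal/mol and -2.4 kcal/mol; the step told here lies under that range. An estimate for a further step of the class: its electronic barrier with 4.1 kcal/mol taken off, give or take 1.7 kcal/mol; at least four counted steps in five bear that out. Tried on this step: 78.5 kcal/mol with 4.1 kcal/mol taken off comes to 74.4 kcal/mol; the calculation gives 72.9 kcal/mol: 1.5 kcal/mol off, inside the margin; the margin is the greater distance from the median to an end of the range, so a step past the end nearer the median may still fall inside it.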